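`CO[C:2]([O:7][CH2:6][C:9](Oc1ccccc1)=[CH2:5])=[S:8]>>CO[C:2](=[O:7])[S:8][CH2:5][C:9](Oc1ccccc1)=[CH2:6]`

`COc1cccc([C:9](=[CH2:5])[CH2:6][O:7][C:2](OC)=[S:8])c1>>COc1cccc([C:9]([CH2:5][S:8][C:2](OC)=[O:7])=[CH2:6])c1`

Read from left to right, both reactions drawn here are of one class: each is a [3,3] rearrangement of an O-allylic thiono compound to the S-allylic thiolo compound, drawn as one step.

One group on C9 is the single change between the two drawings: the phenoxy member has a phenoxy group there, tied to C9 through its oxygen, and the 3-methoxyphenyl member has a benzene ring tied to C9 through a ring carbon, with a methoxy group meta to that link. Everything else in the two molecules is shared. Each starting molecule has a methoxy group on C2, a double bond from C2 to S8 and a single bond from C2 to O7. O7 is bonded to the methylene carbon C6, C6 is bonded to C9, and C9 is double-bonded to the terminal methylene carbon C5. In both reactions, S8-C5 forms and O7-C6 breaks. C2-O7 rises to a double bond and S8-C2 drops to a single bond. C6-C9 rises to a double bond and C9-C5 drops to a single bond. The changed group sits next to the two carbons that gain and lose a bond to a heteroatom: C9 is bonded to both C5 and C6, and the group stays on C9 in the drawn product. None of the group's own atoms takes part in these bond changes. In each product, C2 carries its methoxy group, a double bond to O7 and a single bond to S8. S8 is bonded to C5, C5 is a methylene carbon on C9, and C6 is the terminal methylene carbon.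

All barriers here come from one level, B3LYP-D3(BJ)/def2-SVP, in the gas phase; each structure is optimised at B3LYP-D3(BJ)/def2-SVP, and the harmonic frequencies are computed on it at the same level; two barriers that lie 1.0 kcal/mol or less apart count as too close to call; for either member a barrier is the height above the reactant at its lowest located minimum; the free energies are for 298.15 K, each molecule taken as an ideal gas at 1 atm. Each member's transition state is a chair; the boat paths are not compared here.

The barriers in electronic energy are 29.0 kcal/mol for the phenoxy member and 26.2 kcal/mol for the 3-methoxyphenyl member; the gap is 2.8 kcal/mol, and the lower barrier is the 3-methoxyphenyl member's.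

In free energy the calculation gives 26.6 kcal/mol for the phenoxy member and 25.4 kcal/mol for the 3-methoxyphenyl member; the gap is 1.2 kcal/mol, and the lower barrier is the 3-methoxyphenyl member's.

The barriers move by -2.4 kcal/mol for the phenoxy member and by -0.8 kcal/mol for the 3-methoxyphenyl member between electronic energy and free energy; the gap between the two, counted as the 3-methoxyphenyl member's barrier less the phenoxy member's, changes from -2.8 kcal/mol to -1.2 kcal/mol, by 1.6 kcal/mol.

Taking the counted pairs of the class together, 155 pairs of 135 reactions, the sizes of the moves have these medians: 0.8 kcal/mol for a barrier, 0.6 kcal/mol for a gap; for eight of ten gaps the move is 1.1 kcal/mol or less; counted over the 83 pairs whose gap is called in electronic energy: the same order in free energy in 65, the other order in none, too close to call in 18; the count takes in this pair too.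

Should a further pair of this class come up, take the gap in electronic energy as the estimate of the gap in free energy, usually to within 1.1 kcal/mol; a single barrier moves further, though by less than twice as much: 0.8 kcal/mol in the median against 0.6 kcal/mol; the 1.1 kcal/mol comes from the spread of the gaps' moves and says nothing of the error of the harmonic treatment.

Worked on this pair: a move of 1.6 kcal/mol, beyond the allowance of 1.1 kcal/mol; the 3-methoxyphenyl member has the lower barrier in electronic energy and in free energy alike: the order holds.

How often such an estimate holds was counted on some computed cases of the class; for further cases it may hold less often.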